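Take a look at the two rings as they are drawn, `O=[S@@:1]1[CH2:2][CH:7]=[CH:6][CH2:9][O:5]1` and `N#Cc1cccc([C:7]2=[CH:6][CH2:9][O:5][S@@:1](=O)[CH2:2]2)c1`. Each is a six-membered ring made of S1, C2, C7, C6, C9 and O5, with a second oxygen on S1 and a double bond between C7 and C6. What differs? Only the group on C7: hydrogen in the first ring, 3-cyanophenyl in the second.

Now, what happens to these rings? The hydrogen member reacts like this: `O=[S@@:1]1[CH2:2][CH:7]=[CH:6][CH2:9][O:5]1>>O=[S:1]=[O:5].[CH2:2]=[CH:7][CH:6]=[CH2:9]`. The 3-cyanophenyl member does the same and also gives off sulfur dioxide. You can read the changes straight off the drawing. C2-S1 breaks and C9-O5 breaks. C2-C7 and C6-C9 each rise to a double bond, O5-S1 rises to a double bond, and C7-C6 drops to a single bond. The group you changed therefore stands on a reacting atom, right beside C2. Both members pass through an endo transition state in which the reacting atoms form a ring of six.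

What should the aryl ring do to the barrier? The forecaster reasoned that the ring could conjugate with the partial double bond growing between C7 and C2. It thought that the ring's conjugation with the C7 to C6 double bond in the reactant would limit the net gain. The forecaster argued that the meta cyano group would slightly blunt the ring's donation. It judged that the extra delocalization would outweigh these penalties. The forecaster expected the 3-cyanophenyl member to have the lower barrier, and it guessed a size for the gap.

Unless something else is named, an energy here is an electronic energy at ωB97M-V/def2-TZVP on geometries from B3LYP-D3(BJ)/def2-SVP in the gas phase, and a barrier is counted from the reactant at its lowest located minimum. The blind forecast that the 3-cyanophenyl member would have the lower barrier holds: the barrier in electronic energy above the reactant at its lowest located minimum at ωB97M-V/def2-TZVP//B3LYP-D3(BJ)/def2-SVP in the gas phase for the hydrogen member, 26.0 kcal/mol, is higher than that for the 3-cyanophenyl member, 23.3 kcal/mol. On the size of the gap, the blind forecast of 1.5 kcal/mol for the gap by which the 3-cyanophenyl member would lie below the other, both barriers taken in electronic energy above the reactant at its lowest located minimum at ωB97M-V/def2-TZVP//B3LYP-D3(BJ)/def2-SVP in the gas phase, came out 1.2 kcal/mol too small, which counts as a hit. In the calculation, the barrier in electronic energy above the reactant at its lowest located minimum at ωB97M-V/def2-TZVP//B3LYP-D3(BJ)/def2-SVP in the gas phase of the 3-cyanophenyl member lies 2.7 kcal/mol below that of the hydrogen member.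

Now go to each transition state and take the bonds one at a time. Begin with the breaking bond at C2, the neighbour of C7. C2-S1 at the transition state of the hydrogen member, 2.30 Å, is longer than that bond at the transition state of the 3-cyanophenyl member, 2.23 Å. Next comes the other breaking bond. C9-O5 at the transition state of the hydrogen member, 1.95 Å, is shorter than that bond at the transition state of the 3-cyanophenyl member, 2.01 Å.

How far has the breaking come overall? By bond order is meant the Wiberg bond order in the IAO basis, at B3LYP-D3(BJ)/def2-SVP. The mean share of their change in bond order that the two breaking bonds have made at the transition state of the hydrogen member, 56%, and that at the transition state of the 3-cyanophenyl member, 58%, are about the same. And how evenly do the bonds change? The synchronicity at the transition state of the 3-cyanophenyl member, 0.92, is smaller than that at the transition state of the hydrogen member, 0.99. Where does the saddle point sit on the path? The transition state is central in both members. Where does the step end? The reaction energy in electronic energy between the separate, relaxed molecules of the two sides at ωB97M-V/def2-TZVP//B3LYP-D3(BJ)/def2-SVP in the gas phase for the hydrogen member, 8.8 kcal/mol, and that for the 3-cyanophenyl member, 9.7 kcal/mol, are about the same.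

What do you see in the energies from the geometry optimisation? The barrier in electronic energy above the reactant at its lowest located minimum at B3LYP-D3(BJ)/def2-SVP in the gas phase for the 3-cyanophenyl member, 18.9 kcal/mol, is lower than that for the hydrogen member, 21.5 kcal/mol.

Does the C2-S1 distance at the transition state go along with the barrier in this pair?

In this pair the lower barrier in electronic energy above the reactant at its lowest located minimum at ωB97M-V/def2-TZVP//B3LYP-D3(BJ)/def2-SVP in the gas phase goes with the shorter C2-S1 distance at the transition state.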